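`O=[C:4]=[CH:9]F.CC(C)(C)OC[CH:8]=[O:1]>>CC(C)(C)OC[C@H:8]1[C@@H:9](F)[C:4](=O)[O:1]1`

`CO[CH:9]=[C:4]=O.CC(C)(C)OC[CH:8]=[O:1]>>CO[C@H:9]1[C:4](=O)[O:1][C@H:8]1COC(C)(C)C`

Taken from left to right as drawn, the one reaction is a [2+2] cycloaddition of a ketene with a carbonyl compound to a beta-lactone and so is the other.

In both the fluoro member and the methoxy member, the aldehyde on the left-hand side is the same molecule, with its carbonyl carbon C8 doubly bonded to O1 and carrying a tert-butoxymethyl group. Beside it stands a ketene, whose central carbon C4 is doubly bonded to C9. The right-hand side of each reaction is a single molecule with a four-membered ring. Read round that ring, the atoms are C8, C9, C4 and O1. The right-hand side has two bonds that the left-hand side lacks: C9-C8 and C4-O1 are new. Gone are two double bonds: C9-C4 drops to a single bond, and C8-O1 drops to a single bond. The one group that changes is the substituent on C9: a fluorine atom in the fluoro member, and a methoxy group, attached through its oxygen, in the methoxy member. On the left-hand side this group sits directly on C9, the end carbon of the ketene and an atom whose bonds change. On the right-hand side it sits on that same atom, now a ring carbon between C8 and C4.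

Structures are not part of the comparison: reactants and products are the gas-phase ones in both media; the reaction energies compared are electronic ones, from the single level B3LYP-D3(BJ)/def2-SVP; either member's reaction energy is a difference between the separate, relaxed molecules of the two sides: right-hand side less left-hand side; lower means further towards the negative; at 1.0 kcal/mol or less apart, two reaction energies are too close to call.

In the gas phase the fluoro member shows a reaction energy of -46.6 kcal/mol, the methoxy member one of -44.2 kcal/mol: a difference of 2.4 kcal/mol, and the fluoro member lies lower.

In a conductor-like polarizable continuum model of toluene the reaction energy of the fluoro member is -46.3 kcal/mol and that of the methoxy member -44.0 kcal/mol, so that the fluoro member lies 2.3 kcal/mol lower.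

Run the methoxy member's reaction forwards and the fluoro member's backwards, on paper: the energy of that exchange is the methoxy member's reaction energy less the fluoro member's.

From the gas phase to the conductor-like model of toluene, +0.3 kcal/mol is the shift of the fluoro member's reaction energy and +0.2 kcal/mol that of the methoxy member's: the difference goes from +2.4 kcal/mol to +2.3 kcal/mol, a change of 0.1 kcal/mol.

Within the class (461 counted pairs from 357 reactions), by size, reaction energies shift by 0.2 kcal/mol in the median and differences change by 0.2 kcal/mol; eight in ten differences change by no more than 0.4 kcal/mol; ranking is possible in the gas phase for 393 pairs: in the conductor-like model of toluene the ranking comes out the same in 387, opposite in none, too close to call in 6; this pair was itself counted.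

If a further pair from the class is to be judged, estimate the difference in the conductor-like model of toluene by the one in the gas phase; eight times out of ten the two lie within 0.4 kcal/mol; the ranking is kept in 387 of 393 ranked pairs; here the difference is no steadier than a single reaction energy, whose median shift is 0.2 kcal/mol against 0.2 kcal/mol; agreement between the two settings is counted; the accuracy of the continuum model is a separate matter.

Carried over unchanged, this pair's difference would be off by 0.1 kcal/mol, within the 0.4 kcal/mol allowed; the fluoro member stays the lower member, in the gas phase and in the conductor-like model of toluene.

How often such an estimate holds was counted on some computed cases of the class; for further cases it may hold less often.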